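In the step `CCOC(=O)[C:4]#[N+:1][O-:7].C[C:2]#[CH:3]>>CCOC(=O)[c:4]1[n:1][o:7][cH:3][c:2]1C`, the ester group stands on C4, the carbon of the reactant `CCOC(=O)[C:4]#[N+:1][O-:7]` that is triply bonded to N1, and N1 in turn carries O7; N1 bears the formal positive charge and O7 the formal negative one. The partner `[CH:3]#[C:2]C` has a methyl group on C2 and a hydrogen on C3, with a triple bond between these two carbons. Reading the product `CCOC(=O)[c:4]1[n:1][o:7][cH:3][c:2]1C` against these structures, two new bonds are needed: C4-C2 forms, joining the ester-bearing carbon to the methyl-bearing carbon, and O7-C3 forms, joining oxygen to the hydrogen-bearing carbon. The product holds a ring of five atoms, C4, N1, O7, C3 and C2, with the ester group still on C4 and the methyl group still on C2. The step drawn here, read from left to right, is a 1,3-dipolar cycloaddition of a nitrile oxide to an alkyne.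

The saddle point and the minima on both sides were optimised at B3LYP-D3(BJ)/def2-SVP in gas phase, and at the saddle point the reacting atoms form a ring of five atoms. Every other level in this discussion is a single point on those geometries. How high does the saddle point stand above the separated molecules at each level? What reaction energy does each level assign? And how far does each barrier lie from the value at the geometry's own level?

Throughout this discussion, unless something else is named, an energy here is an electronic energy at B3LYP-D3(BJ)/def2-SVP in the gas phase and a barrier is counted from the separated molecules. The levels are taken by name, one functional after another and, within each, one basis set after another. The geometry's own level gives a barrier of 10.8 kcal/mol above the separated molecules, in electronic energy at B3LYP-D3(BJ)/def2-SVP in the gas phase. The first single point in the series gives a barrier of 8.7 kcal/mol above the separated molecules, in electronic energy at B3LYP-D3(BJ)/6-31G(d)//B3LYP-D3(BJ)/def2-SVP in the gas phase. The second gives a barrier of 13.5 kcal/mol above the separated molecules, in electronic energy at B3LYP-D3(BJ)/def2-TZVP//B3LYP-D3(BJ)/def2-SVP in the gas phase. The calculation then arrives at a barrier of 13.8 kcal/mol above the separated molecules, in electronic energy at M06-2X/6-31G(d)//B3LYP-D3(BJ)/def2-SVP in the gas phase. Next in the series stands a barrier of 16.3 kcal/mol above the separated molecules, in electronic energy at M06-2X/6-311+G(d,p)//B3LYP-D3(BJ)/def2-SVP in the gas phase. The series closes with a barrier of 14.9 kcal/mol above the separated molecules, in electronic energy at ωB97X-D/def2-SVP//B3LYP-D3(BJ)/def2-SVP in the gas phase.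

Now the reaction energies, in the same order. The geometry's own level gives a reaction energy that comes to -82.3 kcal/mol between the separate, relaxed molecules of the two sides, in electronic energy at B3LYP-D3(BJ)/def2-SVP in the gas phase. The first single point gives a reaction energy that comes to -86.7 kcal/mol between the separate, relaxed molecules of the two sides, in electronic energy at B3LYP-D3(BJ)/6-31G(d)//B3LYP-D3(BJ)/def2-SVP in the gas phase. The second gives a reaction energy that comes to -76.3 kcal/mol between the separate, relaxed molecules of the two sides, in electronic energy at B3LYP-D3(BJ)/def2-TZVP//B3LYP-D3(BJ)/def2-SVP in the gas phase. The third gives a reaction energy that comes to -91.3 kcal/mol between the separate, relaxed molecules of the two sides, in electronic energy at M06-2X/6-31G(d)//B3LYP-D3(BJ)/def2-SVP in the gas phase. The fourth gives a reaction energy that comes to -83.7 kcal/mol between the separate, relaxed molecules of the two sides, in electronic energy at M06-2X/6-311+G(d,p)//B3LYP-D3(BJ)/def2-SVP in the gas phase. The last gives a reaction energy that comes to -88.6 kcal/mol between the separate, relaxed molecules of the two sides, in electronic energy at ωB97X-D/def2-SVP//B3LYP-D3(BJ)/def2-SVP in the gas phase.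

The remaining question concerns the barrier alone, level by level, as a shift from the value on which the geometries rest. In the order already taken, set against B3LYP-D3(BJ)/def2-SVP, B3LYP-D3(BJ)/6-31G(d)//B3LYP-D3(BJ)/def2-SVP lowers the barrier, counted from the separated molecules, by 2.1 kcal/mol; both barriers are in electronic energy in the gas phase. For the second single point, set against B3LYP-D3(BJ)/def2-SVP, B3LYP-D3(BJ)/def2-TZVP//B3LYP-D3(BJ)/def2-SVP raises the barrier, counted from the separated molecules, by 2.7 kcal/mol; both barriers are in electronic energy in the gas phase. For the third, set against B3LYP-D3(BJ)/def2-SVP, M06-2X/6-31G(d)//B3LYP-D3(BJ)/def2-SVP raises the barrier, counted from the separated molecules, by 3.0 kcal/mol; both barriers are in electronic energy in the gas phase. For the fourth, set against B3LYP-D3(BJ)/def2-SVP, M06-2X/6-311+G(d,p)//B3LYP-D3(BJ)/def2-SVP raises the barrier, counted from the separated molecules, by 5.5 kcal/mol; both barriers are in electronic energy in the gas phase. And for the last, set against B3LYP-D3(BJ)/def2-SVP, ωB97X-D/def2-SVP//B3LYP-D3(BJ)/def2-SVP raises the barrier, counted from the separated molecules, by 4.1 kcal/mol; both barriers are in electronic energy in the gas phase.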